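On seeing `C(CCC)C/[CH:8]=[C:5](/C(=O)O)[CH:1]C.c1ccccc1S(=O)([CH:2]=[CH2:4])=O>>C(CC)CC/[CH:8]=[C:5](\[C@@H:1]([CH2:4][CH:2]S(c1ccccc1)(=O)=O)C)C(O)=O`, the forecaster pictured a delocalised allylic radical spread over C1 and C8. The change drawn is an addition of a carbon radical to an alkene that bears an acceptor group. As drawn, the substrate carries a methyl group on C1, a carboxylic acid group on C5 and a pentyl chain on C8. The phenyl vinyl sulfone carries its sulfonyl group on C2, and C4 is its terminal methylene carbon. The one new bond is C1-C4, and no bond breaks. The drawn product has its radical centre on C2.

The forecaster reasoned that this stabilised radical would pay a real price for addition, since C1 would become saturated and the delocalisation would be lost. The forecaster argued that the methyl group on C1 would add stabilisation and make this centre less reactive than a simple alkyl radical. The acid group on the central carbon was thought to have little direct effect, because that carbon should sit at a node of the singly occupied orbital. The forecaster expected polar charge transfer from a moderately nucleophilic radical into the electron-poor alkene to lower the barrier. The sulfonyl group was thought to give the product radical only modest stabilisation. The forecaster judged the step to be only moderately exothermic, since one new bond would be gained at the cost of the allylic delocalisation. It also expected contacts between the acid and sulfonyl groups to be partly lost at the saddle point, and this loss should add to the barrier. The forecaster weighed these costs and gains to reach one figure for the barrier. With a stabilised radical and moderate exothermicity, the transition state should be somewhat early. The forming bond should be slightly shorter there than for very reactive alkyl radicals.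

Values are gas-phase electronic energy, counted from the complex of both partners. Energies and coordinates were produced by the neural network potential OrbMol v2.

The addition faces a barrier that comes to 11.9 kcal/mol. The blind guess of 12.0 kcal/mol for the barrier turned out 0.1 kcal/mol too high. The energy balance of the step is a reaction energy that comes to -12.7 kcal/mol between the two end minima. The barrier starts from one conformer and arrangement of the partners, and a lower one is not ruled out.

The geometries come next, beginning with the alkene of the sulfone, which shows a C4-C2 length of 1.32 Å at the path's reactant end, C4-C2 at 1.36 Å in the transition structure and C4-C2 at 1.48 Å at the path's end. In the allyl unit of the substrate, the bond to the methyl-bearing carbon has C5-C1 at 1.39 Å at the reactant end, C5-C1 at 1.45 Å at the saddle point and C5-C1 at 1.51 Å at the path's product end. The other bond of that unit has a C8-C5 length of 1.39 Å at the reactant end of the path, C8-C5 at 1.35 Å at the saddle and C8-C5 at 1.34 Å at the end of the path. The new bond itself comes with C1-C4 of length 1.55 Å at the end of the path and C1-C4 at 2.16 Å at the saddle point. The forecast of 2.25 Å for C1-C4 turned out 0.09 Å too long. The potential aims to copy ωB97M-V/def2-TZVPD.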